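The cyanomethyl member: `N#CCC[CH2:6][c:3]1[n:5][o:9][c:8](=O)[o:7]1>>N#CCC[CH2:6][N:5]=[C:3]=[O:7].O=[C:8]=[O:9]`. The cyclobutyl member: `O=[c:8]1[o:9][n:5][c:3]([CH2:6]CC2CCC2)[o:7]1>>O=[C:8]=[O:9].C1CC(C[CH2:6][N:5]=[C:3]=[O:7])C1`. One class holds both reactions shown: taken from left to right as drawn, either one is a loss of carbon dioxide from a dioxazolone to an isocyanate (the Lossen type).

Both reactions share their reacting core. Each left-hand side holds a single molecule, a five-membered dioxazolone ring with an exocyclic carbonyl oxygen on one ring carbon and a side chain on the other. Each right-hand side holds two molecules: an isocyanate bearing that chain, and carbon dioxide. The ring atoms are C3, N5, O9, C8 and O7, and the chain is attached to C3 through its methylene carbon C6. On the right-hand side C6-N5 is a new bond, and C3-O7 and O9-C8 each rise to a double bond. Gone are C6-C3, N5-O9 and C8-O7. The isocyanate holds the sequence C6, N5, C3, O7, and the carbon dioxide holds C8, O9 and the exocyclic oxygen. The one changed group stands at the end of the chain: a cyanomethyl group in the cyanomethyl member, a cyclobutyl group in the cyclobutyl member. On both sides of each reaction that group is bonded to the methylene carbon next to C6, so one carbon stands between the group and C6, an atom whose bonds change.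

The same structures, those optimised at B3LYP-D3(BJ)/def2-SVP, are used at both levels; gas phase and electronic energy are common to the four reaction energies; both reaction energies are defined alike: the difference between the separate, relaxed molecules of the two sides, with the left-hand side subtracted; lower means further towards the negative; at 1.0 kcal/mol or less apart, two reaction energies are too close to call. At B3LYP/def2-SVP the cyanomethyl member shows a reaction energy of -43.3 kcal/mol, the cyclobutyl member one of -42.3 kcal/mol: too close to call, the difference being 1.0 kcal/mol. At B3LYP-D3(BJ)/def2-SVP the reaction energy of the cyanomethyl member is -39.5 kcal/mol and that of the cyclobutyl member -38.1 kcal/mol; the cyanomethyl member's reaction energy is the lower of the two, by 1.4 kcal/mol. The difference, the cyclobutyl member's reaction energy less the cyanomethyl member's, is itself a reaction energy: that of a formal exchange, the cyclobutyl member's reaction run forwards and the cyanomethyl member's run backwards. Putting B3LYP-D3(BJ)/def2-SVP in place of B3LYP/def2-SVP shifts the cyanomethyl member's reaction energy by +3.8 kcal/mol and the cyclobutyl member's by +4.2 kcal/mol; the difference was +1.0 kcal/mol and becomes +1.4 kcal/mol: a change of 0.4 kcal/mol. In this class, where 269 pairs of 190 reactions are counted, by size, reaction energies shift by 3.5 kcal/mol in the median and differences change by 0.1 kcal/mol; eight in ten differences change by no more than 0.3 kcal/mol; ranking is possible at B3LYP/def2-SVP for 106 pairs: at B3LYP-D3(BJ)/def2-SVP the ranking comes out the same in 96, opposite in none, too close to call in 10; the pairs counted for the class include this pair. On a further pair from this class, carry the difference at B3LYP/def2-SVP over unchanged; eight times out of ten the difference at B3LYP-D3(BJ)/def2-SVP lies within 0.3 kcal/mol of that; of the 106 ranked pairs the ranking survives in 96; one reaction energy alone shifts by 3.5 kcal/mol in the median, at least double the 0.1 kcal/mol of a difference; whether either level is right in itself, these counts do not say. The rule, applied to this pair, misses by 0.4 kcal/mol, outside the 0.3 kcal/mol allowed; and a ranking is possible at B3LYP-D3(BJ)/def2-SVP (the cyanomethyl member lower) but not at B3LYP/def2-SVP.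

How often such an estimate holds was counted on some computed cases of the class; for further cases it may hold less often.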